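The bonds to account for in `Oc1cc([CH:10]=[O:6])cc(Cl)c1O.O=[C:1]([C@@H]1CCC[N:7]1[C:2]1=[CH:5]COCC1)[OH:9]>>O=[C:1]([C@@H]1CCC/[N+:7]1=[C:2]1\CCOC[C@@H:5]1[C@@H:10](c1cc(O)c(O)c(Cl)c1)[OH:6])[O-:9]`: C10-C5 forms, O6-H9 forms and H9-O9 breaks. Now the two sides. In the reactants, C10 is the aldehyde carbon of the substrate, double-bonded to O6. C5 is an alkene carbon of the pyranone proline enamine, double-bonded to C2, and C2 carries N7. H9 is the acid hydrogen, bonded to O9 of the carboxyl group on the proline ring. In the product, O6 and H9 form a hydroxyl group on C10. O6-C10 drops to a single bond. C2-C5 drops to a single bond. N7-C2 rises to a double bond. N7 bears a formal plus charge and O9 a formal minus charge, so two neutral molecules give one molecule holding both charges. OrbMol v2, a neural network potential, gave the structures and energies.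

This is an addition of a proline enamine to an aldehyde.

Open questions for my notes: how high is the saddle point of this step? What happens to that number when the kind of energy changes? Where does the product lie relative to the reactants?

For the height, barriers start at the separated molecules and are given as gas-phase electronic energy, where nothing else is named. This step has a barrier of 8.4 kcal/mol in electronic energy above the separated molecules. Only one starting conformer was followed. For this class the saddle point is lowered by three tenths of a kcal/mol to match DFT.

Next, swap the kind of energy for free energy. The barrier, counted from the separated molecules, rises by 15.0 kcal/mol when free energy (Grimme, 1 atm) takes the place of electronic energy. The step then has a barrier of 23.4 kcal/mol in free energy (Grimme, 1 atm) above the separated molecules.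

The standard state of a dissolved species is the reference concentration at which its free energy is quoted. With that reference changed, the step has a barrier of 21.5 kcal/mol in free energy (Grimme, 1 M) above the separated molecules. The barrier, counted from the separated molecules, rises by 13.1 kcal/mol when free energy (Grimme, 1 M) takes the place of electronic energy.

And the product side? The step shows a 6.0 kcal/mol reaction energy in electronic energy between the minima at the two ends of the path. The potential was fitted to ωB97M-V/def2-TZVPD.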